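`CC(C)(c1cccc(F)c1)[CH:3]=[O+:1][BH3-:9]`

Take the bonds H9-C3 and B9-H9 in this step: `CC(C)(c1cccc(F)c1)[CH:3]=[O+:1][BH3-:9]>>CC(C)(c1cccc(F)c1)[CH2:3][O:1][BH2:9]`. The step drawn here, read from left to right, is a hydride shift from boron to carbon in the Lewis adduct of a borane and a carbonyl compound. Which bond has to be made, and which has to be broken? H9-C3 is the new bond, and B9-H9 is lost. Now look at the molecule on the left. What is it? You have an aldehyde carbon, C3, which carries one hydrogen and a double bond to O1. O1 is bonded to the boron atom B9, and B9 holds three hydrogens, H9 among them. The drawing puts a formal positive charge on O1 and a formal negative charge on B9. What stands on the other side of C3? Its carbon neighbour bears two methyl groups and a phenyl ring, with a fluorine meta to that neighbour. And the molecule on the right? C3-O1 drops to a single bond, and C3 holds two hydrogens, the former H9 and the one drawn on it from the start. B9 has two hydrogens and O1 as its neighbours. You are looking at an alkoxyborane, drawn with no formal charges.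

All barriers rest on electronic energies from B3LYP-D3(BJ)/def2-SVP; every barrier is taken from the reactant at its lowest located minimum; the structures are the gas-phase ones throughout, and a solvent model is laid on them in single-point calculations. The barrier of this step is 15.1 kcal/mol in the gas phase, 17.0 kcal/mol in a conductor-like polarizable continuum model of toluene; that makes a shift of +1.9 kcal/mol. In the class as counted, 257 steps, this change of medium moves the barrier by +1.5 kcal/mol in the median; +1.1 kcal/mol to +1.9 kcal/mol covers eight of ten steps; this step belongs to those counted and lies at the upper edge of that span. When a further step of the class is taken up, add 1.5 kcal/mol to its barrier in the gas phase to estimate the one in the conductor-like model of toluene; that estimate has a margin of 0.4 kcal/mol (so far does the span reach from its median); what the margin covers is the shift's spread among the counted steps, not a model's error. With this step's own numbers the rule reads 15.1 kcal/mol plus 1.5 kcal/mol, or 16.6 kcal/mol; computed in the conductor-like model of toluene, the barrier is 17.0 kcal/mol, so that 0.4 kcal/mol lies between the two, inside the margin; without the 1.5 kcal/mol of the rule the gap is 1.9 kcal/mol.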